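`C=C/[CH:7]=[N+:5](/C)[CH2-:2].COC[C:9]#[CH:6]>>C=C[C@@H:7]1[N:5](C)[CH2:2][CH:6]=[C:9]1COC`

`C/[N+:5]([CH2-:2])=[CH:7]/C.COC[C:9]#[CH:6]>>COC[C:9]1=[CH:6][CH2:2][N:5](C)[C@@H:7]1C`

One class holds both reactions shown: taken from left to right as drawn, either one is a 1,3-dipolar cycloaddition of an azomethine ylide to an alkyne.

The vinyl member and the methyl member share their alkyne: a triple bond between C6 and C9, a hydrogen on C6 and a methoxymethyl group on C9. On the left-hand side of each reaction, that alkyne stands beside an azomethine ylide, an open chain of C2, N5 and C7. N5 carries a methyl group and a formal plus charge, C2 carries a formal minus charge, and a double bond joins N5 to C7. On the right-hand side of each stands a single molecule without formal charges, a five-membered ring of N5, C2, C6, C9 and C7. Two new bonds close that ring: C7-C9 and C2-C6 form. As drawn, no pair of atoms loses its connection. C7-N5 drops to a single bond, and C9-C6, a triple bond on the left, is a double bond on the right. The one changed group is the group on C7: a vinyl group in the vinyl member, a methyl group in the methyl member. On the left-hand side it sits directly on C7, an end of the ylide chain and an atom whose bonds change. On the right-hand side it sits on that same atom, now a ring carbon bonded to N5 and C9.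

For both members the reaction energy is taken between the separate, relaxed molecules of the two sides, right-hand side less left-hand side; reactants and products keep the structures optimised at B3LYP-D3(BJ)/def2-SVP, at whichever level their energy is computed; the four reaction energies are electronic energies, computed for the gas phase; which member has the lower, that is the more negative, reaction energy is said only for differences above 1.0 kcal/mol.

For the reaction energy at M06-2X/def2-TZVP the calculation returns -77.5 kcal/mol for the vinyl member and -81.2 kcal/mol for the methyl member: a difference of 3.7 kcal/mol, and the methyl member lies lower.

The reaction energies at ωB97M-V/def2-TZVP are -83.5 kcal/mol (the vinyl member) and -86.1 kcal/mol (the methyl member): a difference of 2.6 kcal/mol, and the methyl member lies lower.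

The difference, the methyl member's reaction energy less the vinyl member's, is what a formal exchange would cost or give: the methyl member's reaction forwards together with the vinyl member's backwards.

From M06-2X/def2-TZVP to ωB97M-V/def2-TZVP, -6.0 kcal/mol is the shift of the vinyl member's reaction energy and -4.9 kcal/mol that of the methyl member's; the difference was -3.7 kcal/mol and becomes -2.6 kcal/mol: a change of 1.1 kcal/mol.

From 374 reactions of this class 545 pairs were formed and counted: this change of level shifts a reaction energy by 5.4 kcal/mol and the difference within a pair by 0.3 kcal/mol, median sizes; in eight pairs out of ten the difference changes by at most 0.9 kcal/mol; a lower member can be named at M06-2X/def2-TZVP in 467 pairs: at ωB97M-V/def2-TZVP the same member is lower in 461, the other in none, and the call is too close in 6; this pair is part of that count.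

For one more pair from the class, the difference at ωB97M-V/def2-TZVP can be put equal to the one at M06-2X/def2-TZVP, a rule that is off by 0.9 kcal/mol or less eight times out of ten; in 461 of the 467 ranked pairs the lower member stays the same; one reaction energy alone shifts by 5.4 kcal/mol in the median, at least double the 0.3 kcal/mol of a difference; the counts compare one setting with the other and give no verdict on either level.

For this pair the rule is off by 1.1 kcal/mol, a miss outside the 0.9 kcal/mol that covers eight pairs in ten; the methyl member stays the lower member, at M06-2X/def2-TZVP and at ωB97M-V/def2-TZVP.

How often such an estimate holds was counted on some computed cases of the class; for further cases it may hold less often.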